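`CCOC(=O)N1CCC2(CC1)C[C:7](=[O:6])CO2.[FeH2:9]<-1<-2(<-[C-]#[O+])<-[P:4](c3ccccc3)(c3ccccc3)CC[NH:5]2CC[P:2]1(c1ccccc1)c1ccccc1`

On both sides of the step the ethyl carbamate stays on the piperidine nitrogen, the spiro carbon still joins that ring to the oxygen-containing ring, and the iron keeps its carbon monoxide, its hydride H9a and its pincer ligand. A spirocyclic ketone, with C7 carrying O6, meets an iron dihydride complex: `CCOC(=O)N1CCC2(CC1)C[C:7](=[O:6])CO2.[FeH2:9]<-1<-2(<-[C-]#[O+])<-[P:4](c3ccccc3)(c3ccccc3)CC[NH:5]2CC[P:2]1(c1ccccc1)c1ccccc1>>CCOC(=O)N1CCC2(CC1)C[C@H:7]([O-:6])CO2.[FeH+:9]<-1<-2(<-[C-]#[O+])<-[P:4](CC[NH:5]1CC[P:2]2(c1ccccc1)c1ccccc1)(c1ccccc1)c1ccccc1`. What happens here is the shift of a hydride from a pincer complex of iron to a carbonyl group, as far as the ion pair. Arrows in the drawing mark ligands that give both electrons of the bond. The source of both energies and geometries is a neural network potential named OrbMol v2. The two drawn molecules make up a single complex at the start; in the starting complex Fe9 carries carbon monoxide and an amine pincer with two diphenylphosphino arms. Fe9 also carries the hydrides H9a and H9b, and the pincer nitrogen N5 carries H5. As the drawing has it, C7-H9b forms while Fe9-H9b breaks. The remaining steps of the cycle were not computed. All three points were treated with paired spins, as a singlet.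

The forecaster saw the drawing, the kind of step, the method and a note on the starting form, but no number. The forecaster judged that H9b, opposite the strongly donating hydride H9a, was pushed away from the metal, leaving a weak iron-hydrogen bond and a strongly hydridic hydrogen, and that the carbon monoxide did not offset this. It reasoned that H5, on the same face as H9b, could form a hydrogen bond to O6 and polarise the carbonyl before and during an outer-sphere, bifunctional transfer, probably from a start that was already a hydrogen-bonded pair. It judged C7 fairly electrophilic, as the ring oxygen withdraws electrons and the ring gains some relief on going from flat to tetrahedral, and it expected the same oxygen to stabilise the developing alkoxide. It reasoned that the phenyl groups and the spiro ring restricted the approach only modestly, and it expected a low barrier. It weighed the heavy gas-phase cost of separating charge against a tight product pair, with O6 held by a strong hydrogen bond to H5 and lying near the cationic iron. It also reasoned that breaking a weak iron-hydrogen bond and forming a carbon-hydrogen bond offset the lost carbon-oxygen pi bond, and it expected a step slightly uphill. From this the forecaster expected a slightly early to central saddle, with H9b stretched modestly from iron and C7-H9b still long.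

No bond lengths are given for the start and the end, as too few were checked. C7-H9b comes to 1.67 Å at the top of the barrier, and at the top of the barrier Fe9-H9b stands at 1.66 Å. At the top of the barrier O6···H5 comes to 1.82 Å, and N5-H5 is 1.03 Å at the top of the barrier. O6-C7 is 1.25 Å at the top of the barrier, and at the top of the barrier Fe9-H9a reads 1.54 Å. Fe9-N5 is 2.07 Å at the top of the barrier, while Fe9-P2 measures 2.19 Å at the top of the barrier. Fe9-P4 is 2.18 Å at the top of the barrier. In the final form C7 carries the former H9b and O6 as an alkoxide. At the end H5 is still on N5 and holds O6, and the two ions lie together as a pair. Though it is not drawn, at the end H9b is still held by Fe9 as well.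

OrbMol v2 was fitted to ωB97M-V/def2-TZVPD; a small network taught at that level on similar steps corrected its electronic energies. Zero-point energy is missing from the electronic energies, while a hydrogen moves in this step. Gas-phase electronic energy is meant, counted from the starting form. The path climbs to a saddle point 12.7 kcal/mol above the start. The start is one located arrangement of the partners, in one conformer, which need not be the lowest. The second minimum sits 6.0 kcal/mol above the first, which leaves a return barrier of 6.7 kcal/mol.

The guess of 9.0 kcal/mol for the barrier came out 3.7 kcal/mol too low, and the guess of 2.0 kcal/mol for the end minus the start ended up 4.0 kcal/mol too low. On C7-H9b at the transition state the forecaster gave 1.62 Å, which is 0.05 Å too short, and for Fe9-H9b at the saddle point the forecast was 1.68 Å, 0.02 Å too long.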